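Notes on one swapped group. Start with the drawing. The alkene `O=[N+]([O-])/[CH:3]=[CH:7]/C(F)(F)F` carries a nitro group on C3 and a trifluoromethyl group on C7; each of these two carbons takes a new bond. The dienes are `[CH2:1]=[CH:2][C:5](=[CH2:9])Br` and `[CH2:1]=[CH:2][C:5](=[CH2:9])C`, and their end carbons C1 and C9 hold hydrogens alone. Bromo member as drawn: `Br[C:5]([CH:2]=[CH2:1])=[CH2:9].O=[N+]([O-])/[CH:3]=[CH:7]/C(F)(F)F>>O=[N+]([O-])[C@H:3]1[CH2:1][CH:2]=[C:5](Br)[CH2:9][C@@H:7]1C(F)(F)F`. Methyl member as drawn: `C[C:5]([CH:2]=[CH2:1])=[CH2:9].O=[N+]([O-])/[CH:3]=[CH:7]/C(F)(F)F>>C[C:5]1=[CH:2][CH2:1][C@H:3]([N+](=O)[O-])[C@@H:7](C(F)(F)F)[CH2:9]1`.

C1-C3 and C9-C7 form, and a ring of six atoms closes. C2-C5 rises to a double bond, while C1-C2, C5-C9 and C3-C7 each drop to a single bond. The swapped group sits on C5, an inner diene carbon that gains no new bond itself. C5 stands right next to C9, which does.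

The forecaster reasoned that the nitro and trifluoromethyl groups would leave the alkene very short of electrons, with the diene supplying them. A methyl group on C5 should push electron density into the diene and make it a stronger partner. Bromine on C5 might give a little through its lone pairs, but the forecaster expected its inductive pull to outweigh that. The forecaster judged that this electronic match would carry almost all of the difference. It expected the methyl member to have the lower barrier, and it guessed a definite size for the gap.

First the ground rules: here the level is ωB97M-V/def2-TZVP//B3LYP-D3(BJ)/def2-SVP in the gas phase, energies are told in electronic energy and a barrier is measured from the separated molecules, save where something else is named. On the order of the two members, the blind forecast that the methyl member would have the lower barrier holds: the barrier in electronic energy above the separated molecules at ωB97M-V/def2-TZVP//B3LYP-D3(BJ)/def2-SVP in the gas phase for the methyl member, 11.3 kcal/mol, is lower than that for the bromo member, 12.9 kcal/mol. The blind forecast of 2.0 kcal/mol for the gap by which the methyl member would lie below the other, both barriers taken in electronic energy above the separated molecules at ωB97M-V/def2-TZVP//B3LYP-D3(BJ)/def2-SVP in the gas phase, came out 0.4 kcal/mol too large, which counts as a hit. As a plain figure, the barrier in electronic energy above the separated molecules at ωB97M-V/def2-TZVP//B3LYP-D3(BJ)/def2-SVP in the gas phase of the bromo member lies 1.6 kcal/mol above that of the methyl member.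

Now the transition states, both exo. For the bond progress, by bond order is meant the Wiberg bond order in the IAO basis, at B3LYP-D3(BJ)/def2-SVP. C9 is the reacting carbon beside the swapped group, and C1 sits at the other end of the diene. In the bromo member, C1-C3 at the transition state of the bromo member, 2.46 Å, is longer than C9-C7, 2.15 Å, and at the transition state of the bromo member, C9-C7 is further along than C1-C3. Turning to the methyl member, C1-C3 at the transition state of the methyl member, 2.46 Å, is longer than C9-C7, 2.13 Å, and at the transition state of the methyl member, C1-C3 is less advanced than C9-C7. The two members are about the same in the C1-C3 distance, the C9-C7 distance, the share of its change in bond order that C1-C3 has made and the share of its change in bond order that C9-C7 has made, all at the transition state. The transition state is early in both members.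

Where the step ends: the reaction energy in electronic energy between the separate, relaxed molecules of the two sides at ωB97M-V/def2-TZVP//B3LYP-D3(BJ)/def2-SVP in the gas phase for the methyl member, -55.6 kcal/mol, and that for the bromo member, -55.2 kcal/mol, are about the same. For a last look at the two barriers, the barrier in electronic energy above the separated molecules at B3LYP-D3(BJ)/def2-SVP in the gas phase for the bromo member, 4.8 kcal/mol, is higher than that for the methyl member, 3.0 kcal/mol.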